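The reactant end of the path holds two molecules, and at this stage the drawing is all that a careful reader may trust: `[N-:1]=[N+:2]=[O:9].Brc1ccc([C:8]#[CH:3])cc1>>Brc1ccc(-[c:8]2[n:1][n:2][o:9][cH:3]2)cc1`. Read the labels on the left with suspicion. N1 carries the formal negative charge and N2 the formal positive charge. O9 is the other terminal atom of that chain of three, and it is double-bonded to N2, as N1 is. The chain holds no hydrogen. In the second molecule a triple bond joins C3 and C8. C3 carries the hydrogen. C8 carries a benzene ring, and on that ring a bromine stands para to C8.

On the right of the arrow, N1, N2, O9, C3 and C8 make up one ring of five atoms, and the benzene ring hangs on C8. The drawing demands two new bonds, and the pairing needs care: O9-C3 forms at the carbon with the hydrogen, N1-C8 forms at the carbon with the benzene ring. C3-C8, a triple bond on the left, stands inside the new ring on the right. So do O9-N2 and N2-N1, both drawn double on the left.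

The step drawn here, read from left to right, is a 1,3-dipolar cycloaddition of nitrous oxide to an alkyne.

From here on the calculation speaks, and it needs a convention. Unless the sentence names something else, read every energy as electronic energy at B3LYP-D3(BJ)/def2-SVP in the gas phase and every barrier as measured from the complex of the two partners. For the bonds, bond orders are Wiberg bond orders in the IAO basis. The path has a single stage. The thing to watch along that path is the two pairs of atoms that the drawing joins, O9 with C3 and N1 with C8.

What do those two pairs show at a point on the way to the top? In the calculation, 27% into the stretch of the path in which the bonds change, the electronic energy at B3LYP-D3(BJ)/def2-SVP in the gas phase stands at 27.8 kcal/mol above the complex of the two partners; O9-C3 is 2.16 Å long (bond order 0.23), N1-C8 is 2.16 Å long (0.27).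

Where does the transition state lie? The transition state comes at 33% of the stretch of the path in which the bonds change.

How high does it stand? The calculation gives a 28.4 kcal/mol barrier at B3LYP-D3(BJ)/def2-SVP in the gas phase, in electronic energy, above the complex of the two partners. Beside it stands a 32.5 kcal/mol barrier at ωB97M-V/def2-TZVP//B3LYP-D3(BJ)/def2-SVP in the gas phase, in electronic energy, above the complex of the two partners.

Bond orders offer a second ruler for that same saddle point: how much of the change in O9-C3 and N1-C8 has happened there? The two forming bonds have made 27% of their change in bond order at the transition state, on average: by that measure (under 40% early, over 60% late) it is early; where it lies on the way, in per cent of the stretch, is another measure.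

And on the far side of the transition state, do O9 and C3, or N1 and C8, hold anything that a sceptic may call a bond? The calculation has it that 73% into the stretch of the path in which the bonds change, the electronic energy at B3LYP-D3(BJ)/def2-SVP in the gas phase stands at 0.1 kcal/mol above the complex of the two partners; O9-C3 is 1.69 Å long (bond order 0.82), N1-C8 is 1.67 Å long (0.90).

Careful: the point at 73% of that stretch is not the path's end: its energy stands 40.6 kcal/mol above the minimum at the product end of the path. The whole step comes with a reaction energy of -40.5 kcal/mol at B3LYP-D3(BJ)/def2-SVP in the gas phase, in electronic energy, between the minima at the two ends of the path.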